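How far along its path does the saddle point of the step `C/[N+:9]([CH2-:1])=[CH:4]/C#N.C/[CH:8]=[CH:7]/C#N>>C[N:9]1[CH2:1][C@H:8](C)[C@@H:7](C#N)[C@H:4]1C#N` lie, and where does that place it among the steps of its class?

Two bonds have to be made, C4-C7 and C1-C8, and no bond has to be broken outright. C7-C8 and C4-N9 each drop to a single bond. The step drawn here, read from left to right, is a 1,3-dipolar cycloaddition of an azomethine ylide to an alkene.

The ylide is `[CH2-:1]/[N+:9](C)=[CH:4]\C#N`. Its three reacting atoms run in the chain C1, N9, C4. C1 is a methylene end with two hydrogens and the formal negative charge. N9 carries the formal positive charge and a methyl group, and as drawn it is joined to C1 by a single bond and to C4 by a double bond. C4 carries one hydrogen and a cyano group. The methyl group on N9 and the cyano group on C4 are drawn trans across that double bond.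

The alkene is `C/[CH:8]=[CH:7]/C#N`. Its two reacting atoms are C7 and C8, joined by the double bond. C7 carries one hydrogen and a cyano group, and C8 carries one hydrogen and a methyl group. These two groups are also drawn trans across the double bond.

The labels show which ends meet. C4, which bears a cyano group, bonds to C7, which bears the other cyano group. The methylene end C1 bonds to C8, which bears the methyl group.

The product is `C[C@H:8]1[CH2:1][N:9](C)[C@H:4](C#N)[C@@H:7]1C#N`. It is a saturated five-membered ring of four carbons and one nitrogen, and the ring atoms run N9, C1, C8, C7, C4 and back to N9. N9 still bears its methyl group and stands between C1 and C4. C1 is the ring's methylene carbon. The two cyano groups sit on the neighbouring ring atoms C4 and C7, and the methyl group sits on C8, next to C7. C4, C7 and C8 are stereocentres as drawn, each with one hydrogen.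

The transition state of this step has the exo shape.

Counted from the complex of the two partners, the energies are electronic, at B3LYP-D3(BJ)/def2-SVP in the gas phase; how far a bond has come is measured by the share made of its change in Wiberg bond order from end to end of the path. 12.5 kcal/mol up to the saddle point, -37.9 kcal/mol from end to end of the path. The saddle point has C4-C7 at 2.75 Å (bond order 0.17) and C1-C8 at 2.24 Å (bond order 0.33). The 258 steps of its class, computed alike, have a median of 27% for how far the two forming bonds have come at the saddle point, and eight of ten lie between 20% and 30%; here it is 26% on the mean: this step lies inside that span. Cut in two at their median reaction energy, -43.0 kcal/mol, these steps stand so: the more downhill half has its saddle points at a median of 26%, the other half at 27%: within a point of each other: in this class the two halves do not part; this step is of the less downhill half. Three classes, computed alike and ordered by their median reaction energies, each with that median and, behind it, the median of how far the bonds have come at its saddle points: this step's own class, 258 steps: -43.0 kcal/mol, 27%; 54 steps of the kind a ring closure of an alpha-diazoimine to a 1,2,3-triazole: -22.4 kcal/mol, 20%; 210 steps of the kind a Diels-Alder reaction of an azine with an alkene: -7.0 kcal/mol, 42%. Within 7 points of the median of this step's class: there lie eight of ten or more of its steps, and so much a next step of the class has to allow for. For steps of this kind the more reliable ωB97M-V/def2-TZVP puts the reaction energy about 9 kcal/mol lower than B3LYP-D3(BJ)/def2-SVP does, which would make it about -47 kcal/mol for this step. At ωB97M-V/def2-TZVP the median reaction energy for this step's class would be about -52 kcal/mol in place of -43.0 kcal/mol. At ωB97M-V/def2-TZVP the median reaction energy for the Diels-Alder reaction of an azine with an alkene would be about -13 kcal/mol in place of -7.0 kcal/mol.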